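Question: how far along its path does the saddle point of this step lie, and does the step go with its class?

Start at the reactant end of the path, with every bond still as drawn in the reactant, `O=C[C:1](=[CH2:2])[CH2:3][CH2:9][C:4](C=O)=[CH2:5]`. The whole step as drawn is `O=C[C:1](=[CH2:2])[CH2:3][CH2:9][C:4](C=O)=[CH2:5]>>O=C[C:1]([CH2:2][CH2:5][C:4](C=O)=[CH2:9])=[CH2:3]`. The step drawn here, read from left to right, is a Cope rearrangement.

Read the reactant along its chain. C2 is a methylene end, double-bonded to C1. C1 carries a formyl group and is joined by a single bond to C3. C3 and C9 are both methylene carbons, joined to each other by a single bond, and C9 is joined by a single bond to C4. C4 carries the second formyl group and is double-bonded to C5, the other methylene end. The six carbons C2, C1, C3, C9, C4 and C5 thus make an open chain with one double bond at each end of it, and the two formyl groups stand outside that chain.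

Now the changes. C2-C5 forms and joins the two methylene ends. C3-C9 breaks at the centre of the chain. C1-C3 rises to a double bond, and so does C9-C4. C2-C1 drops to a single bond, and so does C4-C5. All six changes belong to the same step.

The product is `O=C[C:1]([CH2:2][CH2:5][C:4](C=O)=[CH2:9])=[CH2:3]`. C3 is now a methylene end on C1, C9 is a methylene end on C4, and C2 and C5 are the central pair of methylene carbons. Its plain structure, `C=C(C=O)CCC(=C)C=O`, is the same as that of the reactant, and only the labels tell the atoms apart.

As for what sits at the reacting atoms, C2, C3, C5 and C9 bear two hydrogens each and no other group. C1 and C4 bear no hydrogen, and each keeps its formyl group from end to end of the step. Each formyl group stands next to both kinds of bond: C1 is bonded to C2, an atom of the new bond, and to C3, an atom of the bond that breaks, and C4 stands in the same way between C5 and C9. At the saddle point the reacting atoms form a ring of six atoms, a chair.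

Counted from the minimum at the reactant end of the path, the energies are electronic, at B3LYP-D3(BJ)/def2-SVP in the gas phase; how far a bond has come is measured by the share made of its change in Wiberg bond order from end to end of the path. This step's barrier is 25.3 kcal/mol and its reaction energy +7.5 kcal/mol. At the saddle point C2-C5 measures 1.68 Å (bond order 0.80) and C3-C9 measures 1.88 Å (bond order 0.57). 62%: so far, on the mean, the two forming and breaking bonds have come at the saddle point; over 509 steps of the class, computed alike, the median is 49%, and the middle eight tenths run from 47% to 53%: this step lies over the upper end of that span. These steps split at their median reaction energy, -2.0 kcal/mol: the half with the lower reaction energies has its saddle points at a median of 48%, the other half at 50%: in this class the bonds have come less far at the saddle points of the steps with the lower reaction energies; this step is of the half with the higher reaction energies. Three classes computed alike, in the order of their median reaction energies, each with that median and with the median of how far the bonds have come at its saddle points: a retro-Diels-Alder loss of dinitrogen from the bicyclic adduct of an azine and an alkene, 196 steps: -35.2 kcal/mol, 39%; a [2+2] cycloaddition of two ketenes to a 4-alkylidene beta-lactone (the diketene type), 251 steps: -30.8 kcal/mol, 33%; this step's class, 509 steps: -2.0 kcal/mol, 49%. A next step of this step's class has 4 points to allow for around the class's median: eight of ten or more of its steps keep within that; less far the lower that next step's reaction energy.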